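The forecaster could see the drawn structures, the list of bonds that change, the method and the medium. It could see no energy, no length and no bond order from the calculation.

The starting material is `[H]/N=[C:1](/[NH2:9])[C@H:2](C)[C:6]#C`. C1 carries the imine nitrogen and the amino nitrogen N9. Next to it sits C2, which bears a methyl group and the ethynyl group that begins at C6. The products are `C[CH:2]=[C:1]=N` and `C#[C:6][NH2:9]`. To get there the amino group has to leave C1 and end up on C6. In terms of bonds, N9-C6 forms, C2-C6 breaks and C1-N9 breaks, and C2-C1 rises to a double bond. The reacting atoms N9, C1, C2 and C6 close a ring of four atoms at the transition state.

From these drawings the forecaster reasoned that moving a saturated group across so tight a ring should be a hard thing to do. It thought that the lone pair on nitrogen could not overlap well with the carbon it leaves and the carbon it joins at once. The forecaster judged that the step would cost energy overall, since a conjugated amidine would be traded for two high-energy fragments and a carbon-carbon bond would be given up with, it mistakenly thought, nothing to pay for it; in fact the new C2-C1 π bond pays for part of it. It reasoned that neither the methyl group nor the hydrogen at the end of the alkyne would steady whatever builds up at the top of the climb. The forecaster concluded that the barrier would be very high. Since it expected an energy-costing step, the forecaster argued that the transition state should look like the products. The bond from the amidine carbon to nitrogen was expected to be largely gone there, and the new bond from nitrogen to the alkyne carbon was pictured as still partly made.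

Now to the geometry of the optimised saddle point, beginning with the new bond. The structure has N9-C6 at 1.45 Å at the transition state, to be set beside N9-C6 at 1.35 Å at the product end of the path. On this distance, the blind forecast of 2.00 Å for N9-C6 at the transition state came out 0.55 Å too long. The bond that lets the amino group go starts as C1-N9 at 1.37 Å at the reactant end of the path, and the saddle point shows C1-N9 at 1.54 Å at the transition state. The forecast of 1.92 Å for C1-N9 came out 0.38 Å too long. The third bond, the one that ties the ethynyl group to C2, goes from C2-C6 at 1.47 Å at the reactant end of the path to C2-C6 at 2.22 Å at the transition state.

How far has each bond come, counted in bond order? A word on definitions: bond orders are Wiberg bond orders in the IAO basis and charges are IAO charges, at B3LYP-D3(BJ)/def2-SVP. By that count, N9-C6 has covered 77% of the way to its product bond order at the transition state, and C2-C6 has covered 71% of the way to its product bond order. For the amino group's old bond, C1-N9 has covered 33% of the way to its product bond order. Over the set, the three forming and breaking bonds have made 60% of their change in bond order on average. As to where the saddle point lies between the two ends, the blind forecast that the transition state would be late holds: this is a late transition state. The course of the path is also worth a look: the path runs in two stages through a single transition state, with no minimum between them. Within it, along the path N9-C6 changes before C1-N9.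

What remains is the height of the climb. For the energies, the level is M06-2X/def2-TZVP//B3LYP-D3(BJ)/def2-SVP in the gas phase and the energies are given in electronic energy, unless something else is named; a barrier is counted from the minimum at the reactant end of the path. The overall change is a reaction energy in electronic energy between the minima at the two ends of the path at M06-2X/def2-TZVP//B3LYP-D3(BJ)/def2-SVP in the gas phase that comes to 38.6 kcal/mol. The calculation gives a 96.0 kcal/mol barrier in electronic energy above the minimum at the reactant end of the path at M06-2X/def2-TZVP//B3LYP-D3(BJ)/def2-SVP in the gas phase. Against that figure, the blind forecast of 68.0 kcal/mol for the barrier in electronic energy above the minimum at the reactant end of the path at M06-2X/def2-TZVP//B3LYP-D3(BJ)/def2-SVP in the gas phase came out 28.0 kcal/mol too low.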